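Let us start with what stands on the board. In the ketene `C[CH:9]=[C:5]=O` the carbon C5 carries the oxygen and a double bond to C9, and C9 carries a methyl group and one hydrogen. In the aldehyde `[O:8]=[CH:6]c1cccs1` the carbon C6 carries one hydrogen, a double bond to O8 and a thienyl ring, joined at the ring carbon next to sulfur. The two groups we care about sit on the very atoms that have to meet: the methyl group on C9 and the thienyl ring on C6.

Two bonds form, C9-C6 and C5-O8. C9-C5 drops to a single bond, and so does C6-O8. The product is a four-membered lactone.

The same bonds change on both paths, and the fork lies in the name of the product. One path leads to the trans lactone `C[C@@H]1C(=O)O[C@H]1c1cccs1`, the other to the cis lactone `C[C@@H]1C(=O)O[C@@H]1c1cccs1`. In the cis lactone the methyl group and the thienyl ring stand on one side of the ring, and in the trans lactone they stand on opposite sides. Each path has a transition state of its own, and those two structures are what we want to compare.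

What can a forecaster make of this from the structures alone? The forecaster pictured a ring closure in which C6 swings toward C9. The forecaster reasoned that on the cis lactone path this rotation would sweep the thienyl ring past the hydrogen on C9. The forecaster reasoned that on the trans lactone path the thienyl ring would have to approach along the side of the methyl group, or the methyl group would have to turn inward toward the forming enolate oxygen. The forecaster thought that each of these would cost a little. The forecaster thought that the cis arrangement would also enjoy a weak contact between the thienyl ring and the developing enolate, and that the dipoles of the two fragments would align a bit better. The forecaster expected that the cis lactone path would have the lower barrier, and it guessed a size for the gap as well.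

Energies are given in electronic energy at ωB97M-V/def2-TZVP//B3LYP-D3(BJ)/def2-SVP in the gas phase, unless something else is named, and a barrier is counted from the separated molecules. The blind forecast that the cis lactone path would have the lower barrier does not hold: the barrier in electronic energy above the separated molecules at ωB97M-V/def2-TZVP//B3LYP-D3(BJ)/def2-SVP in the gas phase on the trans lactone path, 22.6 kcal/mol, is lower than that on the cis lactone path, 25.3 kcal/mol. As for the size of the gap, the blind forecast of 1.5 kcal/mol for the gap by which the cis lactone path would lie below the other, both barriers taken in electronic energy above the separated molecules at ωB97M-V/def2-TZVP//B3LYP-D3(BJ)/def2-SVP in the gas phase, came out 4.2 kcal/mol too large.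

Laying the two barriers side by side, the barrier in electronic energy above the separated molecules at ωB97M-V/def2-TZVP//B3LYP-D3(BJ)/def2-SVP in the gas phase of the trans lactone path lies 2.7 kcal/mol below that of the cis lactone path. The trans lactone path is favoured over the cis lactone path, of the paths computed.

Each path ends in a lactone of its own, built from the same four ring atoms. Now the products. The reaction energy in electronic energy between the separate, relaxed molecules of the two sides at ωB97M-V/def2-TZVP//B3LYP-D3(BJ)/def2-SVP in the gas phase on the cis lactone path, -30.3 kcal/mol, and that on the trans lactone path, -30.2 kcal/mol, are about the same.

Next we go back to the saddle points. How far has each of the forming bonds C9-C6 and C5-O8 come there? The bond orders are of Wiberg's kind, in the IAO basis, at B3LYP-D3(BJ)/def2-SVP. We begin on the left of the board: at the transition state of the trans lactone path, C9-C6 is less advanced than C5-O8. On the right of the board, at the transition state of the cis lactone path, C5-O8 is further along than C9-C6. Set side by side, the two paths are about the same in the mean share of their change in bond order that the two forming bonds have made, the share of its change in bond order that C9-C6 has made, the share of its change in bond order that C5-O8 has made and the synchronicity, all at the transition state.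

For comparison, the barrier in electronic energy above the separated molecules at B3LYP-D3(BJ)/def2-SVP in the gas phase on the trans lactone path, 15.1 kcal/mol, is lower than that on the cis lactone path, 17.7 kcal/mol.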